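`C=CC[N+:4](=[CH2:9])[O-:2].C/[CH:1]=[CH:6]/C=O`

The bonds change inside a ring of five atoms at the saddle point: C9, N4 and O2 from one molecule, C1 and C6 from the other. The first molecule is `C=CC[N+:4](=[CH2:9])[O-:2]`, in which N4 carries a positive formal charge, an allyl group, the methylene carbon C9 by a double bond and the negatively charged O2. The second is `C/[CH:1]=[CH:6]/C=O`, an alkene whose C1 bears a methyl group and whose C6 bears the aldehyde group.

To reach `C=CC[N:4]1[CH2:9][C@@H:1](C)[C@H:6](C=O)[O:2]1`, C9-C1 forms and O2-C6 forms. C9-N4 drops to a single bond, and C1-C6 drops to a single bond as well. The methyl group on C1 and the aldehyde group on C6 end up on neighbouring carbons of a five-membered ring in the drawn product, with C6 next to O2. The saddle point that was located has the endo shape, with the enal s-cis.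

For a chemist who wants to quote a barrier for this addition, the practical questions are these. How high is the climb at the level that supplied the structures? What does each of the other levels do to that number when it is applied to those same structures?

A word on conventions comes before any energy: what follows is electronic energy at B3LYP-D3(BJ)/def2-SVP in the gas phase wherever nothing else is named, with each barrier counted from the separated molecules.

The shifts come before the barriers, and I take the levels by name, starting with the change of basis set alone. Set against B3LYP-D3(BJ)/def2-SVP, B3LYP-D3(BJ)/6-31G(d)//B3LYP-D3(BJ)/def2-SVP moves the barrier, counted from the separated molecules, by 0.2 kcal/mol, which counts as about the same, both in electronic energy in the gas phase. Next in line is the Minnesota level. Set against B3LYP-D3(BJ)/def2-SVP, M06-2X/6-311+G(d,p)//B3LYP-D3(BJ)/def2-SVP raises the barrier, counted from the separated molecules, by 5.8 kcal/mol, both in electronic energy in the gas phase. Then come the two levels of the remaining family, starting with the one that shares the basis set just used. Set against B3LYP-D3(BJ)/def2-SVP, ωB97X-D/6-311+G(d,p)//B3LYP-D3(BJ)/def2-SVP raises the barrier, counted from the separated molecules, by 6.3 kcal/mol, both in electronic energy in the gas phase. For its partner, set against B3LYP-D3(BJ)/def2-SVP, ωB97X-D/def2-SVP//B3LYP-D3(BJ)/def2-SVP raises the barrier, counted from the separated molecules, by 2.1 kcal/mol, both in electronic energy in the gas phase.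

Now the barriers themselves, in one line for the notebook: keeping the structures of the saddle point and of the minima on both sides as B3LYP-D3(BJ)/def2-SVP gave them, the barrier in electronic energy above the separated molecules in the gas phase is 2.1 kcal/mol at B3LYP-D3(BJ)/def2-SVP, 2.0 kcal/mol at B3LYP-D3(BJ)/6-31G(d), 8.0 kcal/mol at M06-2X/6-311+G(d,p), 8.4 kcal/mol at ωB97X-D/6-311+G(d,p) and 4.2 kcal/mol at ωB97X-D/def2-SVP.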